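Which bonds have to be made and broken in `C1CC([C:6]([O:4][CH2:3][C:5]#[CH:8])=[CH2:2])C1>>C1CC([C:6](=[O:4])[CH2:2][CH:8]=[C:5]=[CH2:3])C1`, and what are the molecules on its two sides?

The bond to make joins C2 to C8, and the bond to break joins O4 to C3: C2-C8 is new on the product side, and O4-C3 is gone from it. The step drawn here, read from left to right, is a propargyl Claisen-type [3,3]-sigmatropic rearrangement to an allene.

The reactant, `[CH:8]#[C:5][CH2:3][O:4][C:6](=[CH2:2])C1CCC1`, is an enol ether. Its oxygen, O4, links two carbons: C6, which belongs to the double bond C2-C6, and C3, a methylene group. C2 is the methylene end of that double bond, and C6 also bears a cyclobutyl ring. From C3 the chain runs to C5 and on to C8, and C5-C8 is a carbon-carbon triple bond with one hydrogen on C8.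

The product, `[CH2:3]=[C:5]=[CH:8][CH2:2][C:6](=[O:4])C1CCC1`, is a ketone with an allene in its chain. C6-O4 rises to a double bond, the carbonyl group, and C2-C6 drops to a single bond. C2 is now a methylene group between C6 and C8. C3-C5 rises to a double bond, and C5-C8, a triple bond in the reactant, is a double bond here. C8, C5 and C3 are the three carbons of the allene: C5 stands at its centre, C3 is its methylene end, and C8 bears one hydrogen and C2.

Reaction energies are differences between the reactant and the product, each at its lowest located minimum; the two levels differ in how the energy is computed, not in the structures: the geometries are those of B3LYP-D3(BJ)/def2-SVP; the comparison is of electronic energies in the gas phase. From M06-2X/def2-TZVP to ωB97M-V/def2-TZVP this step's reaction energy goes from -21.9 kcal/mol to -24.6 kcal/mol, a shift of -2.7 kcal/mol. Within the class, over 197 counted steps, the median shift is -3.1 kcal/mol, with eight of ten between -3.8 kcal/mol and -2.7 kcal/mol; this step is among those counted and lies at the upper end of that span. On a further step of the class, the reaction energy at ωB97M-V/def2-TZVP is estimated as the one at M06-2X/def2-TZVP less 3.1 kcal/mol, give or take 0.7 kcal/mol (how far that span reaches from its median); such a margin covers the move from one level to the other and says nothing of the error left at the second. On this step: -21.9 kcal/mol less 3.1 kcal/mol gives -25.0 kcal/mol, against -24.6 kcal/mol at ωB97M-V/def2-TZVP; the difference, 0.4 kcal/mol, is inside the margin.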